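`CO[C:7]1=[N:5][C@H:8](COC(C)=O)[CH2:2]1`

A methoxy group sits on C7 and an acetoxymethyl group on C8 of the four-membered ring in `CO[C:7]1=[N:5][C@H:8](COC(C)=O)[CH2:2]1>>CO[C:7](/[N:5]=[CH:8]\COC(C)=O)=[CH2:2]`. The ring consists of C7, N5, C8 and C2. C7 is the carbon of the ring's one double bond and carries the methoxy oxygen; its partner in that double bond is N5, which bears no hydrogen. C2 is a methylene group that links C7 to C8. C8 carries one hydrogen and the side chain, a methylene group whose oxygen belongs to an acetate ester, and as drawn it is the one stereocentre of the reactant. The side chain and the methoxy group appear unchanged on the right-hand side, so the whole event is confined to the ring. Both sides hold the same atoms, and no hydrogen changes place: C2 keeps two hydrogens and C8 keeps one.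

On the right the ring is gone. The four atoms now form an open chain running C2, C7, N5, C8, with a double bond at either end and a single bond at the centre. Reading the change bond by bond starts from the ring bond across from the double bond: C2-C8 breaks, and no new bond appears between atoms that were unconnected. C2-C7 rises to a double bond, which turns C2 into a methylene end and leaves the methoxy group on an inner alkene carbon. N5-C8 rises to a double bond, and C8 ends up with three neighbours, so its stereocentre is lost. C7-N5 drops to a single bond, and the one double bond of the ring gives way to two in the chain, joined through N5.

No structure was relaxed in a solvent: each number there rests on single points at the gas-phase geometries and is set against the gas phase; energies are electronic, at B3LYP-D3(BJ)/def2-SVP, the barrier counted from the minimum at the reactant end of the path; 0.5 kcal/mol or less counts as about the same. The calculation finds a barrier of 37.5 kcal/mol in the gas phase for this ring opening. In acetonitrile the conductor-like model raises the barrier by 1.3 kcal/mol and SMD raises it by 1.9 kcal/mol. In toluene the conductor-like model raises the barrier by 0.7 kcal/mol and SMD raises it by 1.5 kcal/mol. In the conductor-like model the barrier comes out 0.6 kcal/mol higher in acetonitrile than in toluene. By charge is meant the IAO charge. The labelled atoms are the ring methylene carbon C2, the ring nitrogen N5, the methoxy-bearing carbon C7 and the side-chain-bearing carbon C8; at them C2-C8 breaks, C2-C7 rises to a double bond, N5-C8 rises to a double bond and C7-N5 drops to a single bond. The labelled atoms bear about as much charge, whatever its sign, at the transition state as at the reactant end of the path. Of every 100 steps computed alike whose labelled atoms bear about as much charge, signs aside, at the transition state, acetonitrile in the conductor-like model lowers the barrier in 51, leaves it about the same in 33 and raises it in 16: this step is one of the 16 with the higher barrier; in SMD acetonitrile raises this step's barrier.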